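A: The forecaster thought at once of a hydrogen walking round a five-membered ring. The starting structure is `FC(F)(F)[C@@H:8]1[CH:6]=[CH:1][CH:2]=[CH:7]1`. The ring carbon C8 carries both the trifluoromethyl group and H8, and two double bonds are drawn through the other four ring carbons.

B: And the product?

A: The product is `FC(F)(F)[C:8]1=[CH:6][CH:1]=[CH:2][CH2:7]1`. H8-C8 breaks and H8-C7 forms. C7 is the ring neighbour of C8 and one end of the diene. C8-C6 rises to a double bond, as does C1-C2. C6-C1 drops to a single bond, and so does C2-C7.

B: What did the forecaster make of the barrier?

A: The forecaster reasoned that the ring holds the two carbon ends of the shift close to each other, so the climb should be easier than in an open chain. It thought that the trifluoromethyl group on the carbon that gives up the hydrogen would raise the climb somewhat. The forecaster argued that this effect should stay small, since it pictured the transition state as one event with weak polarity.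

B: And the geometry at the top?

A: The forecaster pictured the hydrogen bridging the two carbons about evenly. It expected the forming bond to be somewhat longer than the breaking one. The forecaster judged that the likeness of the two ring positions would keep the two partial bonds close in length. Its guess for the position of the transition state was central.

B: Then the calculation. Where does the hydrogen stand at the saddle point?

A: The calculation gives 1.32 Å for H8-C7 and 1.32 Å for H8-C8 at the transition state. For scale, the path starts with an H8-C8 distance of 1.11 Å at the reactant end of the path and closes with an H8-C7 distance of 1.11 Å at the product end of the path.

B: Lengths are one measure. What do the bond orders say? Define them before you quote them.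

A: In what comes next, the charges are IAO charges and the bond orders are of Wiberg's kind, in the IAO basis, at B3LYP-D3(BJ)/def2-SVP. The calculation finds H8-C7 with a bond order of 0.43 at the transition state and H8-C8 with a bond order of 0.43. In terms of progress, the two forming and breaking bonds have made 50% of their change in bond order on average.

B: And the four ring bonds?

A: The saddle point has C8-C6 with a bond order of 1.34 and C1-C2 with a bond order of 1.44. The other pair shows C6-C1 with a bond order of 1.47 and C2-C7 with a bond order of 1.39. As a single figure for all this, the calculation gives a synchronicity of 0.95 at the transition state.

B: Is there any break along the way?

A: By the calculation, the path has a single stage. The saddle point carries a single imaginary frequency of 1233i cm-1.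

B: The forecaster spoke of polarity. How does the hydrogen look in charge?

A: The calculation puts a charge of 0.17 e on H8 at the reactant end of the path and a charge of 0.27 e on H8 at the transition state.

B: Does a medium change anything?

A: According to the model, going from the gas phase to the SMD (solvation model based on density) continuum model of acetonitrile at B3LYP-D3(BJ)/def2-SVP, in electronic energy, moves the barrier by 0.6 kcal/mol, which counts as about the same.

B: Now the height. State your convention.

A: For the energies, barriers are counted from the reactant at its lowest located minimum; unless something else is named they are given in electronic energy, in the gas phase, at ωB97M-V/def2-TZVP//B3LYP-D3(BJ)/def2-SVP. The calculation gives a barrier of 28.0 kcal/mol in electronic energy above the reactant at its lowest located minimum at ωB97M-V/def2-TZVP//B3LYP-D3(BJ)/def2-SVP in the gas phase. Across the whole step it gives a reaction energy of -1.4 kcal/mol in electronic energy between the separate, relaxed molecules of the two sides at ωB97M-V/def2-TZVP//B3LYP-D3(BJ)/def2-SVP in the gas phase.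

B: How much does that height depend on the method?

A: Five methods were tried: on this one geometry the barrier in electronic energy above the reactant at its lowest located minimum in the gas phase comes to 27.1 kcal/mol at B3LYP-D3(BJ)/def2-SVP, 28.7 kcal/mol at B3LYP/6-31G(d), 29.4 kcal/mol at B3LYP-D3(BJ)/6-31G(d), 25.3 kcal/mol at PBE0-D3(BJ)/def2-TZVP and 28.0 kcal/mol at ωB97M-V/def2-TZVP.

B: Go through the guesses, one at a time. The barrier?

A: On the barrier, the blind forecast of 25.0 kcal/mol for the barrier in electronic energy above the reactant at its lowest located minimum at ωB97M-V/def2-TZVP//B3LYP-D3(BJ)/def2-SVP in the gas phase came out 3.0 kcal/mol too low.

B: The forming bond?

A: For that length, the blind forecast of 1.42 Å for H8-C7 at the transition state came out 0.10 Å too long, which counts as a hit.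

B: The breaking bond?

A: There, the forecast of 1.38 Å for H8-C8 came out 0.06 Å too long, which counts as a hit.

B: And the place of the saddle point on the path?

A: On that point, the blind forecast that the transition state would be central holds: the saddle point is central.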